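`Br[C:8]#[N+:6][O-:7].C=CC(=O)OC[CH:5]=[CH2:4]`

Five atoms carry all the change at the saddle point: C8, N6 and O7 from the bromonitrile oxide `[O-][N+]#CBr`, and C5 and C4 from the allyl end of `C=CCOC(=O)C=C`. These reacting atoms close a ring of five atoms at the transition state. With labels, the whole step is `Br[C:8]#[N+:6][O-:7].C=CC(=O)OC[CH:5]=[CH2:4]>>C=CC(=O)OC[C@H:5]1[C:8](Br)=[N:6][O:7][CH2:4]1`.

Reading the drawn structures is simple enough. C8 bears the bromine and is triply bonded to N6, which carries the formal positive charge; O7 carries the negative one. C5 is the inner carbon of the allyl double bond, next to the methylene group that hangs on the ester oxygen, and C4 is the terminal methylene end. C8-C5 forms and O7-C4 forms. C8-N6 drops to a double bond, and C5-C4 drops to a single bond. The acrylate double bond at the other end of the ester is drawn the same on both sides of the arrow and takes no part. The product `C=CC(=O)OC[C@@H:5]1[CH2:4][O:7][N:6]=[C:8]1Br` holds the bromine on the ring carbon beside the new stereocentre C5.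

For someone planning to use such a number, the questions are practical. How high is the barrier for this step? How far does that number differ when the same optimised structures are evaluated again at other levels? What does the reaction energy come to at each of them?

A convention is needed before any energy: the level is B3LYP-D3(BJ)/def2-SVP in the gas phase and the energies are given in electronic energy, unless something else is named; a barrier is counted from the separated molecules.

The shifts come before the barriers. With the basis set changed, going from B3LYP-D3(BJ)/def2-SVP to B3LYP-D3(BJ)/def2-TZVP//B3LYP-D3(BJ)/def2-SVP, in electronic energy in the gas phase, raises the barrier, counted from the separated molecules, by 2.5 kcal/mol. For the other single point, going from B3LYP-D3(BJ)/def2-SVP to ωB97X-D/def2-SVP//B3LYP-D3(BJ)/def2-SVP, in electronic energy in the gas phase, raises the barrier, counted from the separated molecules, by 4.9 kcal/mol.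

Now the barriers themselves, in the same order of levels: with the saddle point and the minima on both sides kept as optimised at B3LYP-D3(BJ)/def2-SVP, the barrier in electronic energy above the separated molecules in the gas phase comes to 4.5 kcal/mol at B3LYP-D3(BJ)/def2-SVP, 7.0 kcal/mol at B3LYP-D3(BJ)/def2-TZVP and 9.4 kcal/mol at ωB97X-D/def2-SVP.

The reaction energies are a separate matter. The calculation finds a reaction energy in electronic energy between the separate, relaxed molecules of the two sides at B3LYP-D3(BJ)/def2-SVP in the gas phase that comes to -51.2 kcal/mol. The second level has a reaction energy in electronic energy between the separate, relaxed molecules of the two sides at B3LYP-D3(BJ)/def2-TZVP//B3LYP-D3(BJ)/def2-SVP in the gas phase that comes to -48.1 kcal/mol. The third single point yields a reaction energy in electronic energy between the separate, relaxed molecules of the two sides at ωB97X-D/def2-SVP//B3LYP-D3(BJ)/def2-SVP in the gas phase that comes to -56.8 kcal/mol. Outside that comparison, ωB97M-V/def2-TZVP, which benchmarks usually find more accurate, gives this step a reaction energy of -58.1 kcal/mol on the same geometries.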